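Which groups sit at the reacting atoms? Read them off the drawing with me: `C[C:1](=[O:10])[C:7](c1ccccn1)=[C:9]=[O:6].C1C[C:3](=[O:4])C1>>C[C:1]1=[C:7](c2ccccn2)[C:9](=[O:6])[O:4][C:3]2(CCC2)[O:10]1`. The step drawn here, read from left to right, is a [4+2] cycloaddition of an alpha-oxoketene with a carbonyl compound to a 1,3-dioxin-4-one.

On the left you have two separate molecules. The first, `C[C:1](=[O:10])[C:7](=[C:9]=[O:6])c1ccccn1`, is the ketene, and you find its cumulated chain at C7, C9 and O6. What does C7 carry? It carries a pyridine ring, joined through the carbon next to the ring nitrogen, and it carries an acetyl group. In that acetyl group, C1 is the carbonyl carbon, O10 is its oxygen, and a methyl group stands on C1.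

The second molecule, `[O:4]=[C:3]1CCC1`, is cyclobutanone, a ketone in a four-membered ring. Its carbonyl carbon is C3 and its oxygen is O4.

On the right you have one molecule, `C[C:1]1=[C:7](c2ccccn2)[C:9](=[O:6])[O:4][C:3]2(CCC2)[O:10]1`, with a six-membered ring that holds two oxygens. Which atoms of the ketone does each end of the ketene partner take? You can count two new bonds. O10-C3 forms, joining the acetyl oxygen to the ketone carbon. C9-O4 forms, joining the central ketene carbon to the ketone oxygen. C3 now belongs to two rings, as a spiro centre.

And what is gone? No pair of atoms comes apart. O10-C1 drops to a single bond. C3-O4 drops to a single bond. C7-C9 drops to a single bond. C1-C7 rises to a double bond.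

Throughout this class two molecules become one; both reaction energies are taken between the separate, relaxed molecules of the two sides, the reactant side's energy being taken off the product side's; the level is B3LYP-D3(BJ)/def2-SVP in the gas phase, for geometries and harmonic frequencies too. This step has an electronic reaction energy of -28.9 kcal/mol; with zero-point energy it stands at -23.9 kcal/mol: a correction of +5.0 kcal/mol. Zero-point energy is what vibrations hold even at absolute zero; where two molecules join, part of their translation and rotation turns into new vibrations, which add to the product side's zero-point energy. Over all 22,029 computed steps in which two molecules become one, whatever their class, none larger than 28 non-hydrogen atoms, around a median of +4.5 kcal/mol, four in five of the corrections lie from +3.4 kcal/mol to +5.6 kcal/mol; for a step whose class is not counted, that gives: electronic reaction energy plus 4.5 kcal/mol, margin 1.1 kcal/mol. That margin comes from the classes counted, most of them cycloadditions, and holds less often outside them. Narrowed to this class (473 counted steps) the median correction is +5.1 kcal/mol and four in five fall between +4.4 kcal/mol and +6.4 kcal/mol; this step's own correction lies inside that range. The class's rule gives a further step's reaction energy with zero-point energy as its electronic reaction energy plus 5.1 kcal/mol, give or take 1.3 kcal/mol, that range's farthest reach from its median; both margins are on the correction between the two kinds of energy, neither on the level's own error. For this step the count of molecules alone leads to -24.4 kcal/mol, the calculation to -23.9 kcal/mol: a gap of 0.5 kcal/mol, inside the count's margin of 1.1 kcal/mol. By the class's median, -28.9 kcal/mol plus 5.1 kcal/mol, the estimate for this step is -23.8 kcal/mol: a gap of 0.1 kcal/mol to the computed -23.9 kcal/mol, inside the class's margin of 1.3 kcal/mol; on this step the class's rule is the closer of the two.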